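The bonds to make and to break can be read from the drawing: `C/[CH:8]=[CH:6]\[C:3](=[O:7])[N:9](C)O>>C[CH:8]([CH:6]=[C:3]=[O:7])[N:9](C)O`. This step is classed by the bonds that change in it: a carbon-nitrogen bond forms, a carbon-nitrogen bond breaks, a carbon-carbon single bond becomes a double bond and a carbon-carbon double bond becomes a single bond; the other members are steps that start from one molecule, taken from two public data sets and computed anew, that share this pattern. In the steps of one class the same bonds change and the same ones share an atom; the members have at most 9 non-hydrogen atoms.

N9-C8 has to be made and N9-C3 has to be broken. The starting molecule is an amide of a four-carbon unsaturated acid. Its carbonyl carbon C3 is joined to O7 by a double bond, and by single bonds to N9 and to the alkene carbon C6. The alkene C6-C8 has C3 on C6 and a methyl group on C8, these two drawn on the same side of the double bond, and each alkene carbon bears one hydrogen. Nitrogen N9 bears a methyl group and a hydroxyl group besides its bond to C3. In the same step C6-C8 drops to a single bond and C3-C6 rises to a double bond. At the saddle point N9, C3, C6 and C8 form a ring of four atoms, and O7 lies outside it. The product is a ketene with a new saturated carbon: C8 now bears N9, a methyl group, one hydrogen and C6, while C3 has just two neighbours, C6 and O7, each joined by a double bond.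

Measured from the minimum at the reactant end of the path, the two barriers share one level, B3LYP-D3(BJ)/def2-SVP in the gas phase, which also gave geometries and harmonic frequencies; in this class one molecule passes through the saddle point. The zero-point energy is the vibrational energy left at absolute zero; the saddle point's share less the starting point's is added to the electronic barrier. This step has an electronic barrier of 58.2 kcal/mol; with zero-point energy it stands at 56.3 kcal/mol: a correction of -1.9 kcal/mol. 165 steps counted for the class: a median correction of -1.8 kcal/mol, four in five between -2.9 kcal/mol and -1.1 kcal/mol; this step's correction lies inside that range. The rule to carry over: electronic barrier less 1.8 kcal/mol gives the barrier with zero-point energy, within 1.1 kcal/mol for at least four in five counted steps. On this step the rule predicts 56.4 kcal/mol, the calculation finds 56.3 kcal/mol, 0.1 kcal/mol away, inside the margin.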